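Question: how high is the barrier of this step, when one saddle point can be quoted as several numbers?

In `C/[CH:5]=[N+:9]1/CCC(=O)[N-:7]1`, C5 carries a methyl group and one hydrogen and stands double-bonded to N9, the positively charged ring nitrogen. N7, the negatively charged nitrogen of the same ring, sits next to the carbonyl carbon. In `C/[CH:3]=[N:2]/C`, C3 carries a methyl group and one hydrogen, and N2, its double-bond partner, carries a methyl group. The reaction as drawn is `C/[CH:5]=[N+:9]1/CCC(=O)[N-:7]1.C/[CH:3]=[N:2]/C>>C[C@@H:5]1[N:9]2CCC(=O)[N:7]2[N:2](C)[C@H:3]1C`.

As drawn, from left to right, this step is a 1,3-dipolar cycloaddition of an azomethine imine to an imine. This way round is one of two ways in which these two partners could add; calculation alone does not settle which way such partners take in an experiment.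

Two bonds form, C5-C3 and N7-N2, and C5-N9 and C3-N2 each drop to a single bond. The drawn product holds two five-membered rings that share N9 and N7. The transition state on this path has the endo shape.

Three things are open. How high does this saddle point lie above the separated molecules? How far does that height move when only the level of theory changes on the same structures? And where does the step end?

Every energy in this answer belongs to the setting, unless another is named: electronic energy, ωB97M-V/def2-TZVP//B3LYP-D3(BJ)/def2-SVP, the gas phase, with a barrier measured from the separated molecules. For this saddle point the calculation finds a 24.1 kcal/mol barrier above the separated molecules, in electronic energy at ωB97M-V/def2-TZVP//B3LYP-D3(BJ)/def2-SVP in the gas phase.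

Now only the level of theory changes. Level after level on the same structures (the saddle point and the minima on both sides, from B3LYP-D3(BJ)/def2-SVP), the barrier in electronic energy above the separated molecules in the gas phase reads 18.2 kcal/mol at B3LYP-D3(BJ)/def2-SVP, 17.9 kcal/mol at B3LYP-D3(BJ)/6-31G(d), 25.1 kcal/mol at ωB97X-D/def2-TZVP and 24.1 kcal/mol at ωB97M-V/def2-TZVP. Each shift is read against the level that produced the geometry. For one of them, in electronic energy in the gas phase, the change from B3LYP-D3(BJ)/def2-SVP to B3LYP-D3(BJ)/6-31G(d)//B3LYP-D3(BJ)/def2-SVP moves the barrier, counted from the separated molecules, by 0.3 kcal/mol: the two values count as about the same. For another, in electronic energy in the gas phase, the change from B3LYP-D3(BJ)/def2-SVP to ωB97X-D/def2-TZVP//B3LYP-D3(BJ)/def2-SVP raises the barrier, counted from the separated molecules, by 6.9 kcal/mol.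

Where does the step lead? The step has a 0.9 kcal/mol reaction energy between the minima at the two ends of the path, in electronic energy at B3LYP-D3(BJ)/def2-SVP in the gas phase. The step shows a -3.3 kcal/mol reaction energy between the minima at the two ends of the path, in electronic energy at ωB97M-V/def2-TZVP//B3LYP-D3(BJ)/def2-SVP in the gas phase.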